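Bonds to make and break in `CC(C)[C:9](C1CC1)=[O+:5][BH3-:4]>>CC(C)[C@H:9](C1CC1)[O:5][BH2:4]`: H4-C9 forms, B4-H4 breaks. The step drawn here, read from left to right, is a hydride shift from boron to carbon in the Lewis adduct of a borane and a carbonyl compound. The left side is a ketone with an isopropyl group and a cyclopropyl group on its carbonyl carbon C9, and a borane bound through the carbonyl oxygen O5. As drawn, O5 bears a formal plus charge and B4 a formal minus charge. B4 has four neighbours: O5 and three hydrogens, H4 among them. C9 has three: O5 by a double bond, the central carbon of the isopropyl group, and one carbon of the three-membered ring. The right side is an alkoxyborane, a neutral molecule with no formal charges. H4 has passed from B4 to C9, and C9-O5 drops to a single bond. B4 has three neighbours now: O5 and two hydrogens. C9 carries four different substituents and is drawn as a stereocentre with one defined configuration. Both levels are run on one set of geometries, from B3LYP-D3(BJ)/def2-SVP; all energies are electronic energies in the gas phase; each reaction energy is taken between the reactant and the product, each at its lowest located minimum. At B3LYP-D3(BJ)/def2-SVP this step's reaction energy is -29.7 kcal/mol; at B3LYP-D3(BJ)/def2-TZVP it is -28.4 kcal/mol; the shift is +1.3 kcal/mol. Over 253 counted steps of this class, the same change of level shifts the reaction energy by +1.1 kcal/mol in the median, by +0.3 kcal/mol to +1.5 kcal/mol in eight of ten; among those counted, this step lies inside that span. With a further step of this class in hand, its reaction energy at B3LYP-D3(BJ)/def2-SVP plus 1.1 kcal/mol stands for the one at B3LYP-D3(BJ)/def2-TZVP, with a margin of 0.8 kcal/mol, that span's farthest reach from its median; such a margin covers the move from one level to the other and says nothing of the error left at the second. Worked on this step, -29.7 kcal/mol plus 1.1 kcal/mol makes -28.6 kcal/mol, where B3LYP-D3(BJ)/def2-TZVP gives -28.4 kcal/mol, a gap of 0.2 kcal/mol, inside the margin.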